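Both reactants, `O=[C:9]1[CH:7]=[CH:5][C@:2]1(F)c1ccncc1` and `CC[C@:2]1(F)[CH:5]=[CH:7][C:9]1=O`, are four-membered ring ketones with one double bond in the ring. In each, C2 carries a fluorine atom and one other group: a 4-pyridyl ring in the 4-pyridyl member, an ethyl group in the ethyl member. Within the ring, C2 is bonded to the carbonyl carbon C9 and to the alkene carbon C5. In the reaction C9-C2 breaks and the ring opens. C9-C7 rises to a double bond, C5-C2 rises to a double bond, and C7-C5 drops to a single bond. The products are `O=[C:9]=[CH:7]/[CH:5]=[C:2](/F)c1ccncc1` and `CC/[C:2](F)=[CH:5]\[CH:7]=[C:9]=O`. The one change between the members therefore sits directly on C2, an atom that loses a bond in this step.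

The forecaster reasoned that the stretching bond would leave a developing orbital on C2 that a neighbouring group could delocalize. An aryl ring on C2 should align with that orbital and share its character. The forecaster argued that an electron-poor pyridyl ring would accept the density pushed into C2 by the fluorine lone pairs. The forecaster thought that the conjugation of the ring with the diene and ketene unit of the product would be partly felt at the saddle point. It reasoned that an ethyl group would offer no extended conjugation. It assumed that any effect at the quaternary centre would be alike in both members. The forecaster concluded that the 4-pyridyl member should have the lower barrier, and it guessed a size for the gap.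

Unless something else is named, an energy here is an electronic energy at ωB97M-V/def2-TZVP on geometries from B3LYP-D3(BJ)/def2-SVP in the gas phase, and a barrier is counted from the reactant at its lowest located minimum. The blind forecast that the 4-pyridyl member would have the lower barrier holds: the barrier in electronic energy above the reactant at its lowest located minimum at ωB97M-V/def2-TZVP//B3LYP-D3(BJ)/def2-SVP in the gas phase for the ethyl member, 28.7 kcal/mol, is higher than that for the 4-pyridyl member, 25.9 kcal/mol. On the size of the gap, the blind forecast of 3.0 kcal/mol for the gap by which the 4-pyridyl member would lie below the other, both barriers taken in electronic energy above the reactant at its lowest located minimum at ωB97M-V/def2-TZVP//B3LYP-D3(BJ)/def2-SVP in the gas phase, came out 0.2 kcal/mol too large, which counts as a hit. The barrier in electronic energy above the reactant at its lowest located minimum at ωB97M-V/def2-TZVP//B3LYP-D3(BJ)/def2-SVP in the gas phase of the 4-pyridyl member lies 2.8 kcal/mol below that of the ethyl member.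

The two transition states come next, and for them the charges are IAO charges and the bond orders are of Wiberg's kind, in the IAO basis, at B3LYP-D3(BJ)/def2-SVP. The bond to ask about is C9-C2, which has the varied group on its C2 end. How long is it at each saddle point? The calculation has C9-C2 at 2.13 Å at the transition state of the 4-pyridyl member and C9-C2 at 2.10 Å at the transition state of the ethyl member. Along the path, the transition state of the 4-pyridyl member is late, and the transition state of the ethyl member is central. The charges at the two ends of the breaking bond are 0.39 e on C9 at the transition state of the 4-pyridyl member and 0.37 e on C9 at the transition state of the ethyl member. At the other end of that bond, the charge on C2 at the transition state of the ethyl member, 0.22 e, and that at the transition state of the 4-pyridyl member, 0.20 e, are about the same. For the end of the step, the reaction energy in electronic energy between the separate, relaxed molecules of the two sides at ωB97M-V/def2-TZVP//B3LYP-D3(BJ)/def2-SVP in the gas phase for the ethyl member, -2.9 kcal/mol, is higher than that for the 4-pyridyl member, -4.2 kcal/mol. The barrier in electronic energy above the reactant at its lowest located minimum at B3LYP-D3(BJ)/def2-SVP in the gas phase for the ethyl member, 25.1 kcal/mol, is higher than that for the 4-pyridyl member, 21.1 kcal/mol.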